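Question: in `Cl[C:1]1=[CH:4]C[CH:7]=[CH:3]1.c1coc([C:5](c2ccco2)=[S:9])c1>>Cl[C:1]1=[CH:3][C@H:7]2C[C@@H:4]1[S:9][C:5]2(c1ccco1)c1ccco1`, which bonds between the labelled atoms have to be made and broken, and what is each molecule on the two sides?

C7-C5 and C4-S9 are the two bonds to be made; no pair of bonded atoms comes apart, and C5-S9 drops to a single bond. As drawn, from left to right, this step is a hetero-Diels-Alder reaction of a diene with a thiocarbonyl compound.

The diene `Cl[C:1]1=[CH:4]C[CH:7]=[CH:3]1` is a five-membered carbon ring with one chlorine. Its double bonds are C1-C4 and C7-C3, linked to each other through C3-C1, and a methylene carbon stands between C4 and C7. C1 carries the chlorine, while C4 and C7 carry one hydrogen each. The partner `[S:9]=[C:5](c1ccco1)c1ccco1` is a thiocarbonyl compound: S9 is doubly bound to C5, and C5 carries two furan rings, each attached through the ring carbon next to oxygen.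

The product `Cl[C:1]1=[CH:3][C@H:7]2C[C@@H:4]1[S:9][C:5]2(c1ccco1)c1ccco1` is a bridged bicycle with C4 and C7 as its bridgeheads. Three bridges join them: the methylene carbon, the pair C1 and C3, and the pair S9 and C5. On this side C1-C4 and C7-C3 each drop to a single bond, and C3-C1 rises to a double bond, with the chlorine on C1 next to C4. C4 is bound to S9, C1, the methylene carbon and one hydrogen. C7 is bound to C5, C3, the methylene carbon and one hydrogen, and both are drawn as stereocentres. C5 bears S9, C7 and the two furan rings.

Reaction energies are differences between the separate, relaxed molecules of the two sides; the geometries come from B3LYP-D3(BJ)/def2-SVP and stay the same at both levels; the comparison is of electronic energies in the gas phase. This step's reaction energy is -20.3 kcal/mol at M06-2X/def2-TZVP and -25.5 kcal/mol at ωB97M-V/def2-TZVP: a shift of -5.2 kcal/mol. Within the class, over 160 counted steps, the shift has a median of -2.8 kcal/mol, eight of ten from -4.3 kcal/mol to -1.4 kcal/mol; this step is among those counted and lies under that span. With a further step of this class in hand, take 2.8 kcal/mol off its reaction energy at M06-2X/def2-TZVP to estimate the one at ωB97M-V/def2-TZVP, allowing 1.5 kcal/mol (how far that span reaches from its median); such a margin covers the move from one level to the other and says nothing of the error left at the second; in this class the margin exceeds half of the median shift (1.5 kcal/mol against 2.8 kcal/mol): eight of ten counted steps shift the same way, by anything from -4.3 kcal/mol to -1.4 kcal/mol, so the rule gives the direction rather than the size. This step by the rule: -20.3 kcal/mol less 2.8 kcal/mol comes to -23.1 kcal/mol; the value computed at ωB97M-V/def2-TZVP is -25.5 kcal/mol; the two values lie 2.4 kcal/mol apart, outside the margin; without the median shift the two values lie 5.2 kcal/mol apart.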